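A: Read the reactant as drawn: `CO[C:1]1=[C:3](OC(C)(C)C)[CH2:4][N:5]=[N:6][CH2:9]1`. A methoxy group sits on C1 and a tert-butoxy group on C3, and these two carbons share the ring double bond. C3 is bonded to the methylene C4, C1 to the methylene C9, and those two methylenes hold the nitrogens N5 and N6.

B: And the partner?

A: Here it is: `CO[C:1]1=[C:3](c2ccccn2)[CH2:4][N:5]=[N:6][CH2:9]1`. It has the same ring and the same methoxy group, with a 2-pyridyl ring on C3 in place of the tert-butoxy group.

B: What must happen to the ring?

A: The reaction as drawn is `CO[C:1]1=[C:3](OC(C)(C)C)[CH2:4][N:5]=[N:6][CH2:9]1>>CO[C:1]([C:3](OC(C)(C)C)=[CH2:4])=[CH2:9].[N:5]#[N:6]`. C4-N5 and C9-N6 break, C4-C3 and C1-C9 rise to double bonds, C3-C1 drops to a single bond, N5-N6 rises to a triple bond, and N5 and N6 leave as a dinitrogen molecule. The 2-pyridyl member is drawn the same way: `CO[C:1]1=[C:3](c2ccccn2)[CH2:4][N:5]=[N:6][CH2:9]1>>CO[C:1]([C:3](c1ccccn1)=[CH2:4])=[CH2:9].[N:5]#[N:6]`.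

B: Where does the changed group stand relative to all that?

A: On C3, an atom of both C4-C3 and C3-C1, and next to C4, which loses its bond to N5.

B: What would one expect from that?

A: The forecaster reasoned that C3 and C1 would carry partial diradical character at the transition state, and that a group able to delocalize it on C3 should ease the step. It reasoned that the 2-pyridyl ring would conjugate with the emerging C4-C3 double bond and take up spin from C3. The tert-butoxy oxygen should offer C3 no comparable delocalization, and two oxygens side by side should add some repulsion in the diene. The forecaster expected the 2-pyridyl member to have the lower barrier, and it guessed a definite gap between the two. Barriers are counted from the reactant at its lowest located minimum; unless something else is named they are given in electronic energy, in the gas phase, at ωB97M-V/def2-TZVP//B3LYP-D3(BJ)/def2-SVP. On the direction, the blind forecast that the 2-pyridyl member would have the lower barrier holds: the barrier in electronic energy above the reactant at its lowest located minimum at ωB97M-V/def2-TZVP//B3LYP-D3(BJ)/def2-SVP in the gas phase for the tert-butoxy member, 15.2 kcal/mol, is higher than that for the 2-pyridyl member, 13.7 kcal/mol. The blind forecast of 2.5 kcal/mol for the gap by which the 2-pyridyl member would lie below the other, both barriers taken in electronic energy above the reactant at its lowest located minimum at ωB97M-V/def2-TZVP//B3LYP-D3(BJ)/def2-SVP in the gas phase, came out 1.0 kcal/mol too large, which counts as a hit.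

B: And the gap itself, stated from one member to the other?

A: In the calculation, the barrier in electronic energy above the reactant at its lowest located minimum at ωB97M-V/def2-TZVP//B3LYP-D3(BJ)/def2-SVP in the gas phase of the tert-butoxy member lies 1.5 kcal/mol above that of the 2-pyridyl member.

B: Then the transition states. Which atom comes up, with the group on C3?

A: The charges are IAO charges and the bond orders are of Wiberg's kind, in the IAO basis, at B3LYP-D3(BJ)/def2-SVP. C4 is the carbon bonded to C3, and the charge on C4 at the transition state of the 2-pyridyl member, -0.18 e, is more positive than that at the transition state of the tert-butoxy member, -0.23 e.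

B: And N5, at the other end of C4-N5?

A: The charge on N5 at the transition state of the tert-butoxy member, -0.08 e, is more negative than that at the transition state of the 2-pyridyl member, -0.04 e. At the other methylene, the charge on C9 at the transition state of the 2-pyridyl member, -0.30 e, is more negative than that at the transition state of the tert-butoxy member, -0.27 e.

B: How far have the two breaking bonds come?

A: The transition state is early in both members, and the two members are about the same in the mean share of their change in bond order that the two breaking bonds have made and the charge on N6, all at the transition state. At the transition state of the tert-butoxy member, C9-N6 and C4-N5 are about equally far along.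

B: How evenly do the bonds change overall?

A: As for evenness, the synchronicity at the transition state of the 2-pyridyl member, 0.78, is smaller than that at the transition state of the tert-butoxy member, 0.95.

B: Where does the step end?

A: On the product side, the reaction energy in electronic energy between the separate, relaxed molecules of the two sides at ωB97M-V/def2-TZVP//B3LYP-D3(BJ)/def2-SVP in the gas phase for the tert-butoxy member, -41.5 kcal/mol, is lower than that for the 2-pyridyl member, -38.1 kcal/mol.

B: Does the charge on C4 go along with the barrier here?

A: In this pair the lower barrier in electronic energy above the reactant at its lowest located minimum at ωB97M-V/def2-TZVP//B3LYP-D3(BJ)/def2-SVP in the gas phase goes with the less negative charge on C4 at the transition state.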